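In `C[CH:2]=[C:5]=O` the methyl group sits on C2, and C2 also carries one hydrogen; its neighbour C5 bears an oxygen of its own. In `C=[C:3]=[O:9]` the carbon C3 stands between a methylene end and O9, with nothing else on it.

Now the bonds. C2-C3 forms, and C5-O9 forms. C2-C5 drops to a single bond, and C3-O9 drops to a single bond. The methyl group ends up on the ring carbon beside the carbonyl group, and the methylene end stays outside the ring. The product `C=C1OC(=O)[C@@H]1C` holds a four-membered ring.

The step drawn here, read from left to right, is a [2+2] cycloaddition of two ketenes to a 4-alkylidene beta-lactone (the diketene type).

How high is the saddle point of this step? Which energy is meant when its height is quoted, and from which starting point is it counted?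

One convention has to come first: energies are given in electronic energy at ωB97M-V/def2-TZVP//B3LYP-D3(BJ)/def2-SVP in the gas phase, unless something else is named, and a barrier is counted from the separated molecules. On that convention the step has a 19.6 kcal/mol barrier in electronic energy above the separated molecules at ωB97M-V/def2-TZVP//B3LYP-D3(BJ)/def2-SVP in the gas phase.

What happens once the vibrations enter? With their zero-point energy the step stands at a 21.9 kcal/mol barrier in electronic energy with zero-point energy above the separated molecules at ωB97M-V/def2-TZVP//B3LYP-D3(BJ)/def2-SVP in the gas phase. Enthalpy is the next kind, and the calculation places the step at a 20.8 kcal/mol barrier in enthalpy above the separated molecules at ωB97M-V/def2-TZVP//B3LYP-D3(BJ)/def2-SVP in the gas phase.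

And free energy? Here the step reaches a 33.3 kcal/mol barrier in free energy (harmonic, 1 atm) above the separated molecules at ωB97M-V/def2-TZVP//B3LYP-D3(BJ)/def2-SVP in the gas phase. As a shift, going from electronic energy to free energy (harmonic, 1 atm) at B3LYP-D3(BJ)/def2-SVP in the gas phase raises the barrier, counted from the separated molecules, by 13.8 kcal/mol.

Does the handling of soft vibrations alter that figure? The treatment of low modes after Grimme places each vibration's entropy between that of a harmonic oscillator and that of a free rotor, nearer the rotor the softer the vibration, while zero-point energy and enthalpy stay harmonic. With this treatment the step comes to a 33.5 kcal/mol barrier in free energy (low modes after Grimme, 1 atm) above the separated molecules at ωB97M-V/def2-TZVP//B3LYP-D3(BJ)/def2-SVP in the gas phase.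

What does the standard state do? The harmonic route arrives at a 31.4 kcal/mol barrier in free energy (harmonic, 1 M) above the separated molecules at ωB97M-V/def2-TZVP//B3LYP-D3(BJ)/def2-SVP in the gas phase. The route through the low modes arrives at a 31.6 kcal/mol barrier in free energy (low modes after Grimme, 1 M) above the separated molecules at ωB97M-V/def2-TZVP//B3LYP-D3(BJ)/def2-SVP in the gas phase.

One question remains, the starting point. The step also has a 21.8 kcal/mol barrier in electronic energy above the complex of the two partners at ωB97M-V/def2-TZVP//B3LYP-D3(BJ)/def2-SVP in the gas phase. For the free energy it has a 27.6 kcal/mol barrier in free energy (harmonic, 1 M) above the complex of the two partners at ωB97M-V/def2-TZVP//B3LYP-D3(BJ)/def2-SVP in the gas phase. At the geometry level, counted from the complex of the two partners the barrier in electronic energy at B3LYP-D3(BJ)/def2-SVP in the gas phase is 3.2 kcal/mol higher than counted from the separated molecules. Keep basis-set superposition in mind: with a double-zeta basis, partners that sit close use each other's basis functions, so the complex and the saddle point both come out a few kcal/mol too low relative to the separated molecules.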